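To make and to break in `COc1ccccc1[C:8](=[O:7])[CH2:2][SiH:4](C)C>>COc1ccccc1[C:8]([O:7][SiH:4](C)C)=[CH2:2]`: Si4-O7 forms and Si4-C2 breaks. The step drawn here, read from left to right, is a 1,3-shift of a silyl group from carbon to oxygen. Two further bonds change order in the same step, so all four labelled atoms need tracking. Starting with the reactant: it is an alpha-silyl ketone. C8 is the carbonyl carbon, doubly bonded to O7, and it carries two carbon groups, the aryl ring on one side and the methylene carbon C2 on the other. The aryl ring is a six-membered benzene ring with a methoxy group on the ring carbon next to the one bearing C8. Neither the ring nor the methoxy group holds a bond that changes. C2 has two hydrogens, and its other two bonds go to C8 and Si4. Si4 is the silicon of a dimethylsilyl group: it bears two methyl groups, one hydrogen and C2. O7 is bonded to C8 alone, and as drawn the molecule is neutral, with no formal charge on any atom. Now the order changes. C2-C8 rises to a double bond. C8-O7 drops to a single bond. The product is a silyl enol ether: O7 now links C8 to Si4, C8 bears O7, the aryl ring and the double bond to C2, and C2 is a terminal methylene end. On geometries from B3LYP-D3(BJ)/def2-SVP throughout: electronic energies in the gas phase, with barriers from the reactant at its lowest located minimum. This step's barrier reads 33.4 kcal/mol at B3LYP-D3(BJ)/def2-SVP and 31.3 kcal/mol at B3LYP-D3(BJ)/def2-TZVP, a move by -2.1 kcal/mol. That move has a median of -1.6 kcal/mol in its class (83 steps computed alike) and runs from -2.1 kcal/mol to -1.2 kcal/mol in eight of ten: this step lies at the lower edge of that span. What to allow for on a next step of this class computed alike: 0.5 kcal/mol around the barrier at B3LYP-D3(BJ)/def2-SVP with the class's median added, as in eight of ten or more of these steps. This step's own sum, 31.8 kcal/mol, misses its barrier at B3LYP-D3(BJ)/def2-TZVP by 0.5 kcal/mol: within the allowance; taken as it is, the barrier at B3LYP-D3(BJ)/def2-SVP misses that at B3LYP-D3(BJ)/def2-TZVP by 2.1 kcal/mol; this step is one of the 83 steps counted.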